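Let us put the two reactants on the board and read what is drawn. The hydrogen member is `C[CH2:1][CH2:8][CH:5]=O`, the amino(dihydroxy)methyl member is `C[CH2:1][CH2:8][C:5](=O)C(N)(O)O`. In both, the carbonyl carbon C5 is bonded to the methylene carbon C8, and C8 is bonded to C1, which carries H1 and a methyl group. The one change sits on C5 itself: a hydrogen in one case, a carbon bearing an amino group and two hydroxyl groups in the other. C5 is an atom that both gains and gives up a bond. Between reactant and products C5-H1 forms, C1-H1 breaks, C8-C5 breaks, and C8-C1 rises to a double bond. The products are propene and an aldehyde, and the reacting atoms form a ring of four atoms at the transition state.

What would one say from the structures alone? The forecaster reasoned that a large group directly on C5 would get between H1 and the carbon it must reach. It thought as well, mistakenly, that the heteroatom-bearing group, which is in fact inductively electron-withdrawing, would feed density into C5 and that C5 would then accept the migrating hydrogen less willingly. The forecaster argued that contacts from the hydroxyl groups to the carbonyl oxygen would stabilise the reactant more than the transition state. The forecaster expected the hydrogen member to have the lower barrier, by a clear margin.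

For the energies we need a convention: barriers are counted from the reactant as the data set optimised it on its own; unless something else is named they are given in electronic energy, in the gas phase, at B3LYP-D3/TZVP. The energies are the RGD1 data set's own, at B3LYP-D3/TZVP; the set assigned each saddle point to its reaction with a trained classifier and reports no path followed from any of them at a DFT level; bond orders and charges are ours, at B3LYP-D3(BJ)/def2-SVP on the data set's geometries. On which member lies below: the blind forecast that the hydrogen member would have the lower barrier does not hold: the barrier in electronic energy at B3LYP-D3/TZVP in the gas phase (above the reactant as the data set optimised it on its own) for the hydrogen member, 72.3 kcal/mol, is higher than that for the amino(dihydroxy)methyl member, 69.5 kcal/mol. As for the size of the gap, the blind forecast of 3.0 kcal/mol for the gap by which the hydrogen member would lie below the other, both barriers taken in electronic energy at B3LYP-D3/TZVP in the gas phase (above the reactant as the data set optimised it on its own), came out 5.8 kcal/mol too large. From one member to the other, the barrier in electronic energy at B3LYP-D3/TZVP in the gas phase (above the reactant as the data set optimised it on its own) of the amino(dihydroxy)methyl member lies 2.8 kcal/mol below that of the hydrogen member.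

Now we look at each saddle point. One note on terms: the bond orders are of Wiberg's kind, in the IAO basis and the charges are IAO charges, at B3LYP-D3(BJ)/def2-SVP on the data set's geometries. The group stands on C5. The bond we ask about next is C5-H1, and here C5-H1 at the transition state of the amino(dihydroxy)methyl member, 1.18 Å, is shorter than that bond at the transition state of the hydrogen member, 1.23 Å. The other bond at C5 is C8-C5, where C8-C5 at the transition state of the hydrogen member, 1.70 Å, is longer than that bond at the transition state of the amino(dihydroxy)methyl member, 1.64 Å. Within the hydrogen member, at the transition state of the hydrogen member, C5-H1 is further along than C8-C5, and at the transition state of the hydrogen member, C8-C5 is less advanced than C1-H1. Within the amino(dihydroxy)methyl member, C5-H1 is further along than C8-C5 at the transition state of the amino(dihydroxy)methyl member, and C1-H1 and C5-H1 are about equally far along at the transition state of the amino(dihydroxy)methyl member. On position, the transition state of the hydrogen member is central, while the transition state of the amino(dihydroxy)methyl member is late.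

The charges come next, again beginning at C5: the charge on C5 at the transition state of the amino(dihydroxy)methyl member, 0.17 e, is more positive than that at the transition state of the hydrogen member, 0.12 e. For the migrating hydrogen, the charge on H1 at the transition state of the amino(dihydroxy)methyl member, 0.11 e, is more positive than that at the transition state of the hydrogen member, 0.08 e. At the methylene carbon, the charge on C8 at the transition state of the hydrogen member, -0.32 e, and that at the transition state of the amino(dihydroxy)methyl member, -0.30 e, are about the same. For the two product sides, the reaction energy in electronic energy at B3LYP-D3/TZVP in the gas phase (between the molecules of the two sides, each as the data set optimised it on its own) for the hydrogen member, 29.8 kcal/mol, is higher than that for the amino(dihydroxy)methyl member, 28.0 kcal/mol.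

That leaves the bond from which H1 departs: C1-H1 at the transition state of the amino(dihydroxy)methyl member, 1.79 Å, is longer than that bond at the transition state of the hydrogen member, 1.70 Å. Which C1-H1 distance goes with which barrier in this pair? In this pair the lower barrier in electronic energy at B3LYP-D3/TZVP in the gas phase goes with the longer C1-H1 distance at the transition state.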